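Here is the step as drawn, and as you read it, watch which groups sit at the reacting atoms: `[CH:5]#[N+:8][NH-:1].COC[C:4](COC)=[O:3]>>COC[C:4]1(COC)[NH:1][N:8]=[CH:5][O:3]1`. The step drawn here, read from left to right, is a 1,3-dipolar cycloaddition of a nitrile imine to a carbonyl group.

What sits on the nitrile imine? C5 carries one hydrogen and is drawn with a triple bond to N8, which bears the positive charge. N1, at the other end, bears the negative charge and one hydrogen. And on the ketone? Its carbonyl carbon, C4, is double-bonded to O3 and carries two methoxymethyl groups. The right side of the drawing is a single neutral molecule, built on a five-membered ring of O3, C4, N1, N8 and C5. Which bonds are new there? C5-O3 forms, and N1-C4 forms. Which bonds are gone? You will find no pair of atoms that is bonded on the left and apart on the right. What you lose is multiple bonding: O3-C4 drops to a single bond, and C5-N8, triple on the left, is drawn double on the right. What does C4 hold in the product? It is bonded to O3, to N1 and to both methoxymethyl groups.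

All energies are electronic energies in the gas phase; reaction energies are differences between the separate, relaxed molecules of the two sides; both levels are run on one set of geometries, from B3LYP-D3(BJ)/def2-SVP. This step's reaction energy reads -46.6 kcal/mol at B3LYP/def2-SVP and -53.3 kcal/mol at B3LYP-D3(BJ)/def2-SVP: the reaction energy shifts by -6.7 kcal/mol. Among the 67 steps counted for this class, shifts run from -8.0 kcal/mol to -4.3 kcal/mol in eight cases of ten, with a median of -6.0 kcal/mol; among those counted, this step lies inside that span. With a further step of this class in hand, its reaction energy at B3LYP/def2-SVP less 6.0 kcal/mol stands for the one at B3LYP-D3(BJ)/def2-SVP, usually to within 2.0 kcal/mol, as far as that span reaches from the median; the margin is on the shift between the two levels alone, not on how accurate either level is. Worked on this step, -46.6 kcal/mol less 6.0 kcal/mol makes -52.6 kcal/mol, against -53.3 kcal/mol at B3LYP-D3(BJ)/def2-SVP; the two values lie 0.7 kcal/mol apart, inside the margin.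

How often such an estimate holds was counted on some computed cases of the class; for further cases it may hold less often.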